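`C[C:8](C)(C=O)[C:1](=[O:9])[N-:2][Cl:6]`

A: Start with the anion. N2 carries the formal negative charge and the chlorine Cl6, and it is bonded to the carbonyl carbon C1, which also holds O9. The other neighbour of C1 is C8, a carbon with four carbon substituents counting C1: two methyl groups, an aldehyde group and the carbonyl carbon itself.

B: And the step you have in mind?

A: This one: `C[C:8](C)(C=O)[C:1](=[O:9])[N-:2][Cl:6]>>C[C:8](C)(C=O)[N:2]=[C:1]=[O:9].[Cl-:6]`.

B: Read the bonds off it for me.

A: C8-N2 forms, C8-C1 breaks and N2-Cl6 breaks: one bond forms and two break. C8 moves from C1 to N2, and the chlorine leaves as chloride. C1-N2 rises to a double bond, and C1 ends up between N2 and O9, doubly bonded to each.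

A: The step drawn here, read from left to right, is a Hofmann rearrangement of an N-haloamide anion to an isocyanate and a halide ion.

B: One saddle point, then, but how high does it stand? What is its zero, and what do other levels make of the same geometries?

A: Here the level is ωB97M-V/def2-TZVP//B3LYP-D3(BJ)/ma-def2-SVP (with p functions on hydrogen) in a conductor-like polarizable continuum model of water, energies are told in electronic energy and a barrier is measured from the reactant at its lowest located minimum, save where something else is named; the geometries were optimised in that medium too. The climb comes to a 22.1 kcal/mol barrier at ωB97M-V/def2-TZVP//B3LYP-D3(BJ)/ma-def2-SVP (with p functions on hydrogen) in a conductor-like polarizable continuum model of water, in electronic energy, above the reactant at its lowest located minimum.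

B: The reactant at its lowest located minimum is one zero. The end of this particular path is a starting point of its own. What does that count give?

A: The second count stands at a 22.1 kcal/mol barrier at ωB97M-V/def2-TZVP//B3LYP-D3(BJ)/ma-def2-SVP (with p functions on hydrogen) in a conductor-like polarizable continuum model of water, in electronic energy, above the minimum at the reactant end of the path.

B: Now keep the structures and change the functional.

A: The barrier in electronic energy above the reactant at its lowest located minimum in a conductor-like polarizable continuum model of water, always with the saddle point and the minima on both sides as optimised at B3LYP-D3(BJ)/ma-def2-SVP (with p functions on hydrogen), comes to 13.9 kcal/mol at B3LYP-D3(BJ)/ma-def2-SVP (with p functions on hydrogen), 19.2 kcal/mol at PBE0-D3(BJ)/def2-TZVP, 21.2 kcal/mol at ωB97X-D/def2-TZVP and 22.1 kcal/mol at ωB97M-V/def2-TZVP.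

B: And where does the step lead, once the isocyanate and chloride have formed?

A: The step has a -35.5 kcal/mol reaction energy at ωB97M-V/def2-TZVP//B3LYP-D3(BJ)/ma-def2-SVP (with p functions on hydrogen) in a conductor-like polarizable continuum model of water, in electronic energy, between the minima at the two ends of the path. It shows a -42.8 kcal/mol reaction energy at B3LYP-D3(BJ)/ma-def2-SVP (with p functions on hydrogen) in a conductor-like polarizable continuum model of water, in electronic energy, between the minima at the two ends of the path.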